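`C[C@@:8]1(C2OCCO2)[CH2:5][CH:9]=[N:4]1>>C/[C:8](C1OCCO1)=[N:4]\[CH:9]=[CH2:5]`

`CC(=O)O[C@:8]1(C)[CH2:5][CH:9]=[N:4]1>>CC(=O)O/[C:8](C)=[N:4]/[CH:9]=[CH2:5]`

One class holds both reactions shown: taken from left to right as drawn, either one is a four-electron ring opening of a 1-azetine.

Both reactions start from the same four-membered ring of C8, C5, C9 and N4, with a double bond between C9 and N4 and a methyl group on C8. On the right-hand side of each stands an open chain with the atoms in the sequence C5, C9, N4, C8, and C5 is a methylene end. The bond changes are common to the two members. C5-C8 breaks, so the ring is gone. C5-C9, single on the left-hand side, is a double bond on the right-hand side, and so is N4-C8. C9-N4, double on the left-hand side, is a single bond on the right-hand side.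

The one group that changes is the second substituent on C8. In the 1,3-dioxolan-2-yl member it is a five-membered ring of three carbons and two oxygens, attached through the carbon between the two oxygens. In the acetoxy member it is an acetyl unit attached through an oxygen. On both sides of each reaction this group stands directly on C8, an atom whose bonds change. C8 is bonded to C5 and N4 in the ring, and of these to N4 alone in the chain.

The four reaction energies are electronic energies, computed for the gas phase; lower means more negative or less positive, and a lower member is named only where the two differ by more than 1.0 kcal/mol; structures are not part of the comparison: reactants and products are those optimised at B3LYP-D3(BJ)/def2-SVP for both levels; for both members the reaction energy is taken between the reactant and the product, each at its lowest located minimum, right-hand side less left-hand side.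

The 1,3-dioxolan-2-yl member has a reaction energy of -4.3 kcal/mol at B3LYP-D3(BJ)/def2-SVP, the acetoxy member one of -10.4 kcal/mol, so that the acetoxy member lies 6.1 kcal/mol lower.

The 1,3-dioxolan-2-yl member's reaction energy at ωB97M-V/def2-TZVP amounts to 0.2 kcal/mol, the acetoxy member's to -4.7 kcal/mol: the acetoxy member is lower in reaction energy by 4.9 kcal/mol.

Run the acetoxy member's reaction forwards and the 1,3-dioxolan-2-yl member's backwards, on paper: the energy of that exchange is the acetoxy member's reaction energy less the 1,3-dioxolan-2-yl member's.

The 1,3-dioxolan-2-yl member's reaction energy shifts by +4.5 kcal/mol between B3LYP-D3(BJ)/def2-SVP and ωB97M-V/def2-TZVP; the acetoxy member's shifts by +5.7 kcal/mol: the difference goes from -6.1 kcal/mol to -4.9 kcal/mol, a change of 1.2 kcal/mol.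

Within the class (399 counted pairs from 336 reactions), this change of level shifts a reaction energy by 5.2 kcal/mol and the difference within a pair by 0.8 kcal/mol, median sizes; in eight pairs out of ten the difference changes by at most 1.6 kcal/mol; for the 308 pairs that can be ranked at B3LYP-D3(BJ)/def2-SVP, the ranking at ωB97M-V/def2-TZVP is the same in 261, reversed in none and too close to call in 47; this pair was itself counted.

Given a further pair from this class, the difference at B3LYP-D3(BJ)/def2-SVP serves as the estimate at ωB97M-V/def2-TZVP, to within 1.6 kcal/mol eight times out of ten; the lower member stays the lower in 261 of 308 pairs that can be ranked; single reaction energies are shifted at least twice as much, 5.2 kcal/mol against 0.8 kcal/mol in the median; the accuracy of either level is not what these counts test.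

In this pair the difference changes by 1.2 kcal/mol, within the rule's 1.6 kcal/mol; the ranking is the same both times: the acetoxy member lies lower at B3LYP-D3(BJ)/def2-SVP and at ωB97M-V/def2-TZVP.

How often such an estimate holds was counted on some computed cases of the class; for further cases it may hold less often.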